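`COC(=O)C[C@H:5](C(C)C)[C:6](=O)[CH:3]=[N+:2]=[N-:7]`

C5-C3 has to form, and C5-C6 and C3-N2 have to break, in the reaction `COC(=O)C[C@H:5](C(C)C)[C:6](=O)[CH:3]=[N+:2]=[N-:7]>>COC(=O)C[C@H:5](C(C)C)[CH:3]=[C:6]=O.[N:2]#[N:7]`. Read the left side atom by atom. C6 is a carbonyl carbon with two carbon neighbours, C5 and C3. C5 is a stereocentre bearing a hydrogen, an isopropyl group and a methylene group that leads to the methyl ester. C3 bears one hydrogen and the chain of N2 and N7, drawn with a positive charge on N2 and a negative charge on N7.

On the right side, C5 is bonded to C3, C6 has kept its oxygen, and C6-C3 rises to a double bond. N2-N7 rises to a triple bond, and N2 and N7 leave as a molecule of nitrogen, bonded to nothing else. The carbon skeleton changes at one place: on the left the chain runs from C5 through C6 to C3, on the right from C5 through C3 to C6. On the right, C6 stands at the end of the chain, bonded to C3 and its oxygen alone. The ester group and the isopropyl group stand on both sides as drawn, and C5 keeps its hydrogen.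

The step drawn here, read from left to right, is a Wolff rearrangement.

Following the path takes numbers, and two conventions go with them. Energies are given in electronic energy at B3LYP-D3(BJ)/def2-SVP in the gas phase, unless something else is named, and a barrier is counted from the minimum at the reactant end of the path. The bond orders are of Wiberg's kind, in the IAO basis.

Start at C3, the atom that gives up N2 and takes on C5, and read C3-N2 beside C5-C3 and C5-C6. 26% into the stretch of the path in which the bonds change, the electronic energy at B3LYP-D3(BJ)/def2-SVP in the gas phase stands at 40.6 kcal/mol above the minimum at the reactant end of the path; C5-C3 is 2.35 Å long (bond order 0.08), C5-C6 is 1.57 Å long (0.86), C3-N2 is 1.97 Å long (0.43).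

Where does the transition state lie on this stretch? The transition state lies at 37% of the stretch of the path in which the bonds change. Judged by how far the bond changes have come, the transition state is early.

How high is that saddle point? The climb comes out as a barrier of 41.9 kcal/mol in electronic energy above the minimum at the reactant end of the path at B3LYP-D3(BJ)/def2-SVP in the gas phase, beside a barrier of 32.4 kcal/mol in electronic energy above the minimum at the reactant end of the path at ωB97M-V/def2-TZVP//B3LYP-D3(BJ)/def2-SVP in the gas phase.

Of the two bonds at C3, which has come further at the transition state? At the transition state, C5-C3 is less advanced than C3-N2.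

Do the bonds change together or one after the other? Along the path C5-C3 lags behind C3-N2, and along the path C3-N2 changes before C5-C6. Along the path the bonds change in one stage.

Now the atom to watch is C5, which passes from C6 to C3. 97% into the stretch of the path in which the bonds change, the electronic energy at B3LYP-D3(BJ)/def2-SVP in the gas phase stands at 0.8 kcal/mol below the minimum at the reactant end of the path; C5-C3 is 1.60 Å long (bond order 0.88), C5-C6 is 2.16 Å long (0.09), C3-N2 is 2.96 Å long (0.00).

At 97% of that stretch the path is not yet at its end: the energy there lies 20.8 kcal/mol above the minimum at the product end of the path. The calculation gives a -21.6 kcal/mol reaction energy in electronic energy between the minima at the two ends of the path at B3LYP-D3(BJ)/def2-SVP in the gas phase. With the geometries unchanged, a better level, ωB97M-V/def2-TZVP, gives this step a reaction energy of -32.2 kcal/mol.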